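A: Take `c1cccc(c1)/[CH:6]=[CH:3]/C(=O)SCc1ccccc1.[cH:4]1[cH:1][cH:5][cH:2]o1>>c1(ccccc1)CSC([C@H:3]1[C@@H:6]([C@H:2]2O[C@@H:4]1[CH:1]=[CH:5]2)c1ccccc1)=O`. C6-C2 and C3-C4 have to form; those are the new bonds as drawn.

B: What has to break?

A: No bond breaks as drawn. C3-C6 turns into a single bond, C2-C5 and C1-C4 each drop to a single bond, and C5-C1 becomes double. As drawn, the step is a Diels-Alder reaction.

B: What sits on the reacting atoms?

A: C3 carries the carbonyl group, whose carbon also bears the sulfur with its benzyl group. C6 carries a phenyl ring. On the furan, C2 and C4 are each bonded to the ring oxygen, and in the product that oxygen bridges them. C5 and C1 each carry a hydrogen.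

B: C3 and C6 carry different groups, and the new bonds reach from them to C2 and C4. Do the two new bonds differ at the transition state?

A: C6-C2 at the transition state, 2.00 Å, is shorter than C3-C4, 2.20 Å. Beside those values stand C6-C2 at 1.57 Å in the path's last minimum and C3-C4 at 1.57 Å at the path's end. For what comes next, GFN2-xTB supplied the Wiberg bond orders and the charges.

B: Then what are the bond orders of the new bonds, and of C3-C6?

A: The new bonds show a C6-C2 bond order of 0.44 in the transition state and a C3-C4 bond order of 0.32. On the substrate side stands a C3-C6 bond order of 1.36.

B: And the bonds of the furan ring?

A: The ring has a C2-C5 bond order of 1.26, a C5-C1 bond order of 1.57 and a C1-C4 bond order of 1.30.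

B: Which partner gives electrons?

A: The furan has given up electron density at the saddle point, and the substrate has taken up electron density at the saddle point.

B: How high is the barrier?

A: For the energies, barriers are counted from the partners' complex, as gas-phase electronic energy. Both energies and geometries come from a neural network potential, OrbMol v2. The potential aims to copy ωB97M-V/def2-TZVPD. A small network trained on related steps at the potential's target DFT level corrected geometries and energies alike. The step needs an activation barrier of 26.7 kcal/mol. Just one starting arrangement and conformer of the partners was followed.

B: And where does the product stand?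

A: The reaction comes out with a -1.4 kcal/mol reaction energy, between the two end minima. The carbonyl group on the alkene lies away from the diene (exo), and the other approach is not told here.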